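The forecaster was shown the structures and the bonds that change, and no number of the calculation. The step as drawn is `Fc1c(F)c(F)c([C:2]([CH:7]=[C:8]=[O:4])=[O:10])c(F)c1F.CO[C:9]#[CH:6]>>CO[c:9]1[o:10][c:2](-c2c(F)c(F)c(F)c(F)c2F)[cH:7][c:8](=[O:4])[cH:6]1`. The step drawn here, read from left to right, is a [4+2] cycloaddition of an alpha-oxoketene with an alkyne to a 4H-pyran-4-one. Partner A is `[O:4]=[C:8]=[CH:7][C:2](=[O:10])c1c(F)c(F)c(F)c(F)c1F`, which bears C2, O4, C7, C8 and O10, and partner B is `[CH:6]#[C:9]OC`, which bears C6 and C9. Two bonds form: O10-C9 and C8-C6. C2 bears the carbonyl oxygen O10 and is joined through C7 to the ketene carbon C8, which carries O4. C9 carries the methoxy group, C6 the terminal hydrogen, and C2 a pentafluorophenyl ring. The product carries a six-membered ring with one ring oxygen. On the way, C2-C7 rises to a double bond, while O10-C2 and C7-C8 each drop to a single bond and C9-C6 drops to a double bond.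

The forecaster reasoned that the ketene carbon C8 would be the electrophilic site. The pentafluorophenyl ring was thought to sharpen that site by draining density from the whole oxadiene unit. The methoxy group was thought to push density onto the terminal carbon C6. The alkyne carbon C9 should be the electron-poor end that would bond to O10. From that pairing C6 should attack C8 and the O10-C9 bond should trail. The forecaster expected a low barrier from the matched partners, the fluorination and the strongly bound product ring. The saddle point should be early. There the C8-C6 distance should be the shorter of the two forming distances and O10-C9 should stay the longer one.

How high is the climb? For the energies, barriers are counted from the separated molecules; unless something else is named they are given in electronic energy, in the gas phase, at B3LYP-D3(BJ)/def2-SVP. The calculation gives a 10.0 kcal/mol barrier in electronic energy above the complex of the two partners at B3LYP-D3(BJ)/def2-SVP in the gas phase. Counted from the complex of the two partners the barrier in electronic energy at B3LYP-D3(BJ)/def2-SVP in the gas phase is 8.8 kcal/mol higher than counted from the separated molecules. One caution: in a basis of this size each partner borrows the other's basis functions once the two are close, which lowers the complex and the transition state by a few kcal/mol against the separated molecules (basis-set superposition). Split by partner, the 14.7 kcal/mol of electronic energy to distort partner A, the 4.5 kcal/mol of electronic energy to distort partner B and the electronic interaction energy of -18.0 kcal/mol between them add up to the barrier of 1.2 kcal/mol in electronic energy above the separated molecules at B3LYP-D3(BJ)/def2-SVP in the gas phase. The blind forecast of 9.0 kcal/mol for the barrier in electronic energy above the separated molecules at B3LYP-D3(BJ)/def2-SVP in the gas phase came out 7.8 kcal/mol too high.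

What do the two forming bonds look like at the saddle point? The optimised structure has a single imaginary frequency of 240i cm-1. Its carbon-oxygen contact stands as an O10-C9 distance of 2.68 Å at the transition state. The forecast of 2.70 Å for O10-C9 came out 0.02 Å too long, which counts as a hit. The carbon-carbon contact stands as a C8-C6 distance of 2.15 Å. The forecast of 2.10 Å for C8-C6 came out 0.05 Å too short, which counts as a hit. For scale, the path ends with an O10-C9 distance of 1.35 Å at the product end of the path and a C8-C6 distance of 1.46 Å.

Which way does charge move between the partners? For this and for the bonding, by bond order is meant the Wiberg bond order in the IAO basis, by charge the IAO charge. Between the frontier orbitals, the gap from the HOMO of partner A to the LUMO of partner B, 8.8 eV, is larger than the gap from the HOMO of partner B to the LUMO of partner A, 4.3 eV. At the saddle point partner A has taken up 0.22 e of charge at the transition state, and partner B has given up 0.22 e of charge at the transition state.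

How far has the bonding come at the saddle point? Along the chain of partner A the structure shows C2-C7 with a bond order of 1.19 at the transition state, C7-C8 with a bond order of 1.46 and O10-C2 with a bond order of 1.68. The two remaining multiple bonds appear as C9-C6 with a bond order of 2.43 and O4-C8 with a bond order of 1.98. The forming bonds appear as C8-C6 with a bond order of 0.28 and O10-C9 with a bond order of 0.02. C8-C6 has made 25% of its change in bond order, and O10-C9 has made 2% of its change in bond order. The two forming bonds have made 13% of their change in bond order on average. C8-C6 makes up 98% of the stretching of the two forming bonds in the imaginary mode. The path has a single stage. The blind forecast that the transition state would be early holds: the saddle point is early.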